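Question: what can be read off the drawn structures of two one-molecule rearrangements, a nitrogen shift and a hydrogen shift, and what does the calculation then add to that reading?

`C/[CH:10]=[CH:4]\[C:1](=[O:12])[NH:2]C>>C[CH:10]([CH:4]=[C:1]=[O:12])[NH:2]C` is the first reaction, and `C[C@@:13]12[C@@H]3N[C@@H]3[C@@H:5]1[CH2:7]2>>C[C:13]1=[CH:7][CH2:5][C@H]2N[C@H]21` is the second reaction.

The first reaction starts from `C/[CH:10]=[CH:4]\[C:1](=[O:12])[NH:2]C`, an unsaturated secondary amide with an open chain. C1 is the carbonyl carbon and O12 is its oxygen. N2 is the amide nitrogen, which bears one methyl group and one hydrogen. C4 is the alkene carbon next to the carbonyl group. C10 is the outer alkene carbon, which bears a methyl group and one hydrogen. The chain runs from N2 through C1 and C4 to C10, with O12 attached to C1. N2-C10 forms, which puts the methylamino group on the outer carbon of the former alkene. N2-C1 breaks, which takes this nitrogen away from the carbonyl carbon. The carbon chain adjusts around the shift: C4-C10 drops to a single bond, and C1-C4 rises to a double bond. C1-O12 is drawn double on either side of the arrow. The product is `C[CH:10]([CH:4]=[C:1]=[O:12])[NH:2]C`, a ketene in which C1 is double-bonded to C4 on one side and to O12 on the other. C10 is now a saturated carbon that carries its methyl group, its hydrogen, C4 and the methylamino group. The amide and the alkene of the start are gone, and a ketene and a secondary amine stand in their place. At the saddle point four of the five named atoms, N2, C1, C4 and C10, form a ring, and O12 lies outside it. Every hydrogen keeps its partner throughout: three on each methyl group, one on each alkene carbon and one on nitrogen.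

The level is ωB97M-V/def2-TZVP on geometries from B3LYP-D3(BJ)/def2-SVP in the gas phase throughout; each barrier is counted from the minimum at the reactant end of the path. Temperature 298.15 K; zero-point and thermal terms from a frequency calculation at B3LYP-D3(BJ)/def2-SVP. For the first reaction, in kcal/mol: 58.5 in electronic energy, 57.1 with zero-point energy, 56.5 as an enthalpy, 58.2 as a free energy (harmonic, 1 atm), 58.0 as a free energy (low modes after Grimme, 1 M).

The second reaction starts from `C[C@@:13]12[C@@H]3N[C@@H]3[C@@H:5]1[CH2:7]2`, a tricyclic amine. Its skeleton holds three fused rings: a three-membered carbon ring, a four-membered carbon ring and a three-membered ring with the nitrogen in it. C13 bears the methyl group and has four carbon neighbours. C7 is the methylene carbon of the cyclopropane, and H7 is one of its two hydrogens. C5 is the third cyclopropane carbon and bears one hydrogen. C13-C5 is the bond that the cyclopropane shares with the cyclobutane. The two unlabelled ring carbons and the nitrogen between them make up the aziridine, which is drawn unchanged on either side of the arrow. C13-C5 breaks, which merges the two carbon rings into one. C7-H7 breaks and C5-H7 forms, so the hydrogen passes from one ring carbon to its neighbour. C13-C7 rises to a double bond. The product is `C[C:13]1=[CH:7][CH2:5][C@H]2N[C@H]21`, a methyl-substituted cyclopentene still fused to the aziridine. C5 is now a methylene carbon, and C7 is an alkene carbon with one hydrogen. At the saddle point the reacting atoms C5, H7, C7 and C13 form a ring of four atoms.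

The second reaction's barrier in kcal/mol: electronic energy 58.7; with zero-point energy 55.4; enthalpy 55.4; free energy (harmonic, 1 atm) 55.5; free energy (low modes after Grimme, 1 M) 55.5. Moving the standard state from 1 atm to 1 M leaves both free-energy barriers as they are: in each reaction one species goes in and one saddle point comes out. Apart from the standard state, the last step moves the first reaction's barrier by about -0.3 and the second's by about 0.0 kcal/mol: the low modes' treatment after Grimme.

Read off the two drawings side by side, one or more of the bonds that form or break in the second reaction end at a hydrogen atom, in the first reaction none does; both start from one molecule and end as one. Several further things are alike. Each reactant is a neutral molecule with one nitrogen that carries one hydrogen, and each product is an isomer of its reactant. Other things are unlike. One bond forms and one breaks in the first reaction; one forms and two break in the second. The first reaction works on an open chain with an oxygen, and its migrating atom is a nitrogen that takes its methyl group and its hydrogen along. The second reaction works on a set of fused rings, its nitrogen stays in place, and its migrating atom is a hydrogen. The first reaction trades an amide and an alkene for a ketene and an amine. The second reaction trades two fused carbon rings for one cyclopentene ring.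

For the amide whose nitrogen moves from the carbonyl carbon to the outer alkene carbon, the first reaction's zero-point step, -1.4 kcal/mol, lies between the first and the last tenth of the 2,894 reactions from one molecule with no hydrogen among the atoms whose bonds form or break, whose changing bonds close a ring of four: median -1.9, first and last tenth -3.3 and -0.8 kcal/mol. With the tricyclic amine that passes a hydrogen between two ring carbons, the second reaction's zero-point step, -3.3 kcal/mol, lies between the first and the last tenth of the 830 reactions from one molecule, where a hydrogen goes from carbon to carbon: median -3.7, first and last tenth -5.2 and -2.7 kcal/mol. In the pair of nitrogen shift and hydrogen shift, zero-point energy shifts the second reaction's barrier by -3.3 and the first reaction's by -1.4 kcal/mol; 1.9 kcal/mol lies between the two steps, and the lower one is the second reaction's. Nine bonds to hydrogen can be counted off each reactant drawing, and the first reaction has nine modes above 2,500 cm-1 in the reactant and nine at the saddle point; the second has nine and eight; in both the first count equals the number of bonds to hydrogen atoms; the second reaction has one such mode fewer at its saddle point and one bond to hydrogen that breaks, C7-H7; the first reaction has none fewer and none that breaks. Sorted into the motions of the bonds to hydrogen and everything else, the first reaction's zero-point step has -0.3 from the modes above 2,500 cm-1 and -1.1 kcal/mol from all other modes together, the second's -4.7 and +1.4 kcal/mol: the part of the modes above 2,500 cm-1 is the lower in the second reaction, by 4.4 kcal/mol. Nitrogen shift beside hydrogen shift: in this pair, as in 79 of 100 of its kind, the lower zero-point step is that of the reaction with a hydrogen among the atoms whose bonds form or break. The modes above 2,500 cm-1 are the stretches of the bonds to hydrogen; in the second reaction the one such bond that breaks has no stretch of that kind at the saddle point: it has become the motion over the barrier, which carries no zero-point energy: so the second reaction's barrier with zero-point energy falls. From amide to ketene and from tricycle to cyclopentene, the two barriers, within 1.0 kcal/mol of each other in electronic energy, lie 2.5 kcal/mol apart in free energy (low modes after Grimme, 1 M), the first reaction's the higher.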